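Which atoms of these two molecules join up in this step, and what does each side look like?

Start from the reaction as drawn, `O=C1CC[N+:4](=[CH2:3])[N-:5]1.Cl[C:2]#[CH:8]>>O=C1CC[N:4]2[CH2:3][C:2](Cl)=[CH:8][N:5]12`, and from the groups at its reacting atoms: a carbonyl carbon is bonded to N5, and C3 is a methylene end double-bonded to N4. The step drawn here, read from left to right, is a 1,3-dipolar cycloaddition of an azomethine imine to an alkyne.

Now take the molecules one at a time. The azomethine imine is a five-membered ring of two adjacent nitrogens, a carbonyl carbon and two methylene groups, with a third methylene group outside the ring. N4 carries a positive formal charge, and its neighbour N5 carries a negative one. The alkyne has just two carbons: C2 bears chlorine, C8 bears hydrogen, and C2-C8 is a triple bond.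

On the product side, C3-C2 is a new bond, joining the methylene end to the chlorine-bearing carbon. N5-C8 is also a new bond, joining the nitrogen to the hydrogen-bearing carbon. C3-N4 drops to a single bond, and C2-C8 is a double bond. Neither nitrogen carries a formal charge in the product. That product is a neutral bicycle of two five-membered rings sharing a nitrogen-nitrogen bond.

Electronic energies in the gas phase are used throughout; a reaction energy is the difference between the separate, relaxed molecules of the two sides; the geometries come from B3LYP-D3(BJ)/def2-SVP and stay the same at both levels. The reaction energy of this step is -60.5 kcal/mol at M06-2X/def2-TZVP, -64.2 kcal/mol at ωB97M-V/def2-TZVP: the reaction energy shifts by -3.7 kcal/mol. For this class (448 counted steps), the shift has a median of -3.5 kcal/mol, eight of ten from -4.1 kcal/mol to -2.6 kcal/mol; this step is among those counted and lies inside that span. For a further step in this class, take 3.5 kcal/mol off its reaction energy at M06-2X/def2-TZVP to estimate the one at ωB97M-V/def2-TZVP, allowing 0.9 kcal/mol, that span's farthest reach from its median; that margin is on the change of level alone. For this step the rule yields -60.5 kcal/mol less 3.5 kcal/mol, that is -64.0 kcal/mol; at ωB97M-V/def2-TZVP the calculation gives -64.2 kcal/mol; the two values lie 0.2 kcal/mol apart, inside the margin; the rule aside, 3.7 kcal/mol separates the value at M06-2X/def2-TZVP from the value at ωB97M-V/def2-TZVP.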